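Notes on `CO[B:3](OC)[CH2:1]/[CH:8]=[CH:2]/Cl.FC[CH:4]=[O:9]>>CO[B:3](OC)[O:9][C@H:4](CF)[C@@H:2](Cl)[CH:8]=[CH2:1]`: the bonds to make are C2-C4 and B3-O9, and the bond to break is C1-B3. The step drawn here, read from left to right, is an allylboration of an aldehyde. The boron partner, `CO[B:3]([CH2:1]/[CH:8]=[CH:2]/Cl)OC`, is a three-carbon chain of C1, C8 and C2. C1 is a methylene group bonded to B3, C8 and C2 share the double bond, and C2 carries a chlorine and a hydrogen. B3 carries two methoxy groups besides C1. The other molecule, `[O:9]=[CH:4]CF`, is an aldehyde: C4 is double-bonded to O9 and carries a hydrogen and a fluoromethyl group. Along the chain, C2-C8 drops to a single bond and C8-C1 rises to a double bond. O9-C4 drops to a single bond. At the saddle point the reacting atoms form a ring of six atoms, in a boat. New in `[CH2:1]=[CH:8][C@H:2](Cl)[C@@H:4](CF)[O:9][B:3](OC)OC`: C2 bears chlorine, hydrogen, C4 and a vinyl group ending in C1, C4 bears O9, and B3 sits on O9 with three oxygens around it. Measured from the separated molecules, the two barriers share one level, B3LYP-D3(BJ)/def2-SVP in the gas phase, which also gave geometries and harmonic frequencies; in this class two molecules meet at the saddle point. Zero-point energy is what a molecule's vibrations keep at absolute zero; a barrier takes in its change from starting point to saddle point. With zero-point energy the barrier of this step reads 7.0 kcal/mol, in electronic energy 5.3 kcal/mol: they differ by the correction, +1.7 kcal/mol. 56 of this class's steps give a median correction of +1.9 kcal/mol; their middle four fifths span +1.4 kcal/mol to +2.4 kcal/mol; the step told here lies inside that range. A margin of 0.5 kcal/mol around the electronic barrier plus 1.9 kcal/mol took in at least four in five of these steps: keep it for a further step. Here: 7.2 kcal/mol by the sum, 7.0 kcal/mol by the calculation: 0.2 kcal/mol apart, inside the margin. This step's electronic barrier is better taken from ωB97M-V/def2-TZVP, which on the same geometries gives 13.3 kcal/mol.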